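Look at the reaction as drawn, `CC(C)(C(F)(F)F)[C:6]#[CH:2].C[B:3](Cl)[Cl:4]>>CC(C)(C(F)(F)F)/[C:6](=[CH:2]/[B:3](C)Cl)[Cl:4]`, and list the bonds: C2-B3 has to form, C6-Cl4 has to form, and B3-Cl4 has to break. As drawn, from left to right, this step is a haloboration of an alkyne, boron and the halogen adding to one side over four centres. Partner A is `[CH:2]#[C:6]C(C)(C)C(F)(F)F`, which bears C2 and C6, and partner B is `C[B:3](Cl)[Cl:4]`, which bears B3 and Cl4.

What sits on the reacting atoms? C2 bears one hydrogen. C6 bears a carbon that holds two methyl groups and the trifluoromethyl group. B3 bears a methyl group, Cl4 and one further chlorine, and that further chlorine is still on boron in the product. C2-C6 is drawn triple on the left and double on the right.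

Before you go on, a word on the yardstick: the charges are IAO charges and the bond orders are of Wiberg's kind, in the IAO basis, at B3LYP-D3(BJ)/def2-SVP. Now put your questions to the step. How far has each bond come at the transition state? Which partner gives up electrons? How high is the climb, what does it cost to bend each partner into shape, and where does the step end?

Go to the saddle point, where the optimised structure has C2-B3 at 1.69 Å and C6-Cl4 at 2.54 Å and B3-Cl4 at 1.97 Å at the transition state. Set those lengths against C2-B3 at 1.56 Å at the product end of the path and C6-Cl4 at 1.76 Å, and against B3-Cl4 at 1.77 Å at the reactant end of the path. How far has each bond travelled? C2-B3 has made 63% of its change in bond order at the transition state, and B3-Cl4 has made 36% of its change in bond order. For the remaining bond, C6-Cl4 has made 19% of its change in bond order. At the transition state, C6-Cl4 is less advanced than C2-B3. Where does that place the saddle point on the path? The three forming and breaking bonds have made 40% of their change in bond order on average at the transition state, and the transition state is early.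

Which way does the charge go? Partner A has given up 0.34 e of charge at the transition state, and partner B has taken up 0.34 e of charge at the transition state. Where does it end up? Look at the migrating chlorine: Cl4 carries -0.07 e on Cl4 at the reactant end of the path and then -0.23 e on Cl4 at the transition state. The orbitals of the separate partners offer two pairings, and the gap from the HOMO of partner A to the LUMO of partner B at B3LYP-D3(BJ)/def2-SVP, 6.6 eV, is smaller than the gap from the HOMO of partner B to the LUMO of partner A at B3LYP-D3(BJ)/def2-SVP, 9.1 eV.

Now for the height of the climb. The setting, unless another is named: electronic energy, ωB97M-V/def2-TZVP//B3LYP-D3(BJ)/def2-SVP, the gas phase, with a barrier measured from the complex of the two partners. The calculation gives a barrier that comes to 21.3 kcal/mol in electronic energy above the complex of the two partners at ωB97M-V/def2-TZVP//B3LYP-D3(BJ)/def2-SVP in the gas phase.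

What is the price of bending the two partners, and what comes back once they touch? The 17.5 kcal/mol of electronic energy to distort partner A, the 28.1 kcal/mol of electronic energy to distort partner B and the electronic interaction energy of -33.4 kcal/mol between them add up to the barrier of 12.2 kcal/mol in electronic energy above the separated molecules at B3LYP-D3(BJ)/def2-SVP in the gas phase.

And where does the step end? The path closes with a reaction energy that comes to -10.2 kcal/mol in electronic energy between the minima at the two ends of the path at ωB97M-V/def2-TZVP//B3LYP-D3(BJ)/def2-SVP in the gas phase.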